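`C[C:5](=[CH2:2])[CH-:4][N+:6](C(F)(F)F)=[CH2:1]>>C[C:5]1=[CH:4][N:6](C(F)(F)F)[CH2:1][CH2:2]1`

`C[C:5](=[CH2:2])[CH-:4][N+:6](c1ccc(C#N)cc1)=[CH2:1]>>C[C:5]1=[CH:4][N:6](c2ccc(C#N)cc2)[CH2:1][CH2:2]1`

Read from left to right, both reactions drawn here are of one class: each is a 1,5-electrocyclisation of a C-vinyl azomethine ylide.

The trifluoromethyl member and the 4-cyanophenyl member differ in one group, the substituent on N6: a trifluoromethyl group in one, a 4-cyanophenyl group in the other. The rest of each reactant is the same open chain. The methylene carbon C1 is doubly bonded to N6, which carries the formal positive charge. N6 is joined to C4, a carbon with one hydrogen and the formal negative charge. C4 is joined to C5, which bears a methyl group and is doubly bonded to the methylene carbon C2. In both reactions the new bond C1-C2 forms between the two methylene ends of the chain, and no bond breaks as drawn. In the same step C4-C5 rises to a double bond, N6-C1 drops to a single bond, and C5-C2 drops to a single bond. The changed group stands on N6, an atom that takes part in no new bond but sits next to C1, one end of the new bond. Its own bond to N6 is drawn alike on both sides. Each product is an uncharged five-membered ring of one nitrogen and four carbons, with a methyl group on the ring double bond and the varied group on the ring nitrogen.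

The barriers are given in electronic energy, all of them at B3LYP-D3(BJ)/def2-SVP; gaps of 1.0 kcal/mol or less are left uncalled; both members' barriers are counted from the reactant at its lowest located minimum; each structure is the one optimised in the gas phase, with the solvent model added by a single-point calculation. The barriers in the gas phase are 5.8 kcal/mol for the trifluoromethyl member and 7.4 kcal/mol for the 4-cyanophenyl member, a gap of 1.6 kcal/mol with the trifluoromethyl member as the lower. In a conductor-like polarizable continuum model of acetonitrile the calculation gives 5.5 kcal/mol for the trifluoromethyl member and 7.3 kcal/mol for the 4-cyanophenyl member, a gap of 1.8 kcal/mol with the trifluoromethyl member as the lower. Going from the gas phase to the conductor-like model of acetonitrile, the barrier of the trifluoromethyl member moves by -0.3 kcal/mol, that of the 4-cyanophenyl member by -0.1 kcal/mol; the gap between the two, counted as the 4-cyanophenyl member's barrier less the trifluoromethyl member's, changes from +1.6 kcal/mol to +1.8 kcal/mol, by 0.2 kcal/mol. Over 123 counted pairs, made of 79 reactions of this class, by size, the median move is 0.3 kcal/mol for a barrier and 0.2 kcal/mol for a gap, and eight gaps of ten move by 1.0 kcal/mol or less; counted over the 61 pairs whose gap is called in the gas phase: the same order in the conductor-like model of acetonitrile in 44, the other order in none, too close to call in 17; this pair is among those counted. If a further pair of this class is in question, take the gap in the gas phase as the estimate of the gap in the conductor-like model of acetonitrile, usually to within 1.0 kcal/mol; a barrier by itself moves by 0.3 kcal/mol in the median, more than a gap (0.2 kcal/mol) but less than twice as far; the 1.0 kcal/mol comes from the spread of the gaps' moves and says nothing of the error of the continuum model. For this pair the gap's move is 0.2 kcal/mol: within the 1.0 kcal/mol that covers eight cases of ten; the order of the two holds, with the trifluoromethyl member the lower in the gas phase as in the conductor-like model of acetonitrile.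

How often such an estimate holds was counted on some computed cases of the class; for further cases it may hold less often.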